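`[CH3:8][OH:1].CC(C)OC[CH:3]=[O:4]>>[CH2:8]=[O:1].CC(C)OC[CH2:3][OH:4]`

`[CH3:8][OH:1].FC(F)C[CH:3]=[O:4]>>[CH2:8]=[O:1].FC(F)C[CH2:3][OH:4]`

As drawn, from left to right, either reaction is an uncatalysed transfer of two hydrogens from an alcohol to a carbonyl group.

In the isopropoxy member and the difluoromethyl member alike, the alcohol is methanol, with H8 on C8 and H1 on O1, and its partner is an aldehyde whose carbonyl group is C3 double-bonded to O4. In each reaction, H8-C3 forms, H1-O4 forms, H8-C8 breaks and O1-H1 breaks. C8-O1 rises to a double bond, and C3-O4 drops to a single bond. The two aldehydes differ in one group. Each has a methylene carbon joined to C3. In the isopropoxy member, this carbon carries the isopropoxy group through its oxygen; in the difluoromethyl member, it carries the difluoromethyl group through its carbon. The changed group therefore stands on the atom next to C3, an atom that neither forms nor breaks a bond. Each reaction gives formaldehyde and a primary alcohol in which C3 holds the former H8 and O4 holds the former H1.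

Every barrier below is an electronic energy at B3LYP-D3(BJ)/def2-SVP; the energies in both media rest on the geometries optimised in the gas phase; the zero of both barriers is the separated molecules; a gap is called only where it is larger than 1.0 kcal/mol.

In the gas phase, the isopropoxy member has a barrier of 19.5 kcal/mol and the difluoromethyl member one of 20.5 kcal/mol, a gap of 1.0 kcal/mol: too close to call.

For the isopropoxy member the barrier in a conductor-like polarizable continuum model of acetonitrile is 22.1 kcal/mol, for the difluoromethyl member it is 23.2 kcal/mol; the isopropoxy member's is the lower by 1.1 kcal/mol.

The change from the gas phase to the conductor-like model of acetonitrile moves the isopropoxy member's barrier by +2.6 kcal/mol and the difluoromethyl member's by +2.7 kcal/mol; with its sign, as the difluoromethyl member's barrier less the isopropoxy member's, the gap reads +1.0 kcal/mol and then +1.1 kcal/mol: a move of 0.1 kcal/mol.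

With 251 pairs of 227 reactions of this class counted, barriers move by 2.4 kcal/mol in the median, gaps by 0.4 kcal/mol, each taken without its sign; in eight of ten pairs the gap moves by 0.9 kcal/mol at most; 135 of the pairs have a gap that is called in the gas phase: in the conductor-like model of acetonitrile the order is kept in 110 of these, turned round in none and too close to call in 25; this pair is one of those counted.

Where a further pair of the class comes in, the gap in the gas phase carries over to the conductor-like model of acetonitrile as it is, within 0.9 kcal/mol in eight cases of ten; a single barrier is another matter: its median move, 2.4 kcal/mol, is at least twice the gap's, 0.4 kcal/mol; these numbers leave aside how near the continuum model comes to the truth.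

With 0.1 kcal/mol, the move of this pair's gap lies within the allowance of 0.9 kcal/mol; and an order that cannot be called in the gas phase is called in the conductor-like model of acetonitrile: the lower barrier is the isopropoxy member's.

How often such an estimate holds was counted on some computed cases of the class; for further cases it may hold less often.

Outside that comparison, on the same geometries, the more reliable ωB97M-V/def2-TZVP gives gas-phase barriers of 28.4 kcal/mol for the isopropoxy member and 30.0 kcal/mol for the difluoromethyl member.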